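Before any energy, I look at what sits on the atoms that react. The reaction as drawn is `C/[CH:2]=[N+:9](/C)[O-:4].COC(=O)C[C:1]#[CH:6]>>COC(=O)C[C:1]1=[CH:6][O:4][N:9](C)[C@H:2]1C`. On the left-hand molecule, C2 carries a methyl group and a hydrogen, N9 carries the other methyl group, and O4 is joined to N9. N9 bears the plus charge and O4 the minus charge. On the other molecule, the triple bond runs between C1 and C6. C6 is the end of the chain and carries a hydrogen and nothing else. C1 carries a methylene group, and that methylene leads straight to the methyl ester group.

As drawn, from left to right, this step is a 1,3-dipolar cycloaddition of a nitrone to an alkyne.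

Two new bonds form, C2-C1 and O4-C6. C2-N9 drops to a single bond, and C1-C6 drops to a double bond. The formal charges are gone on the right-hand side. The drawn product has a ring of five atoms: C1, C6, O4, N9 and C2. The methyl groups stay on C2 and N9, and the ester side chain stays on C1.

The structures were optimised at B3LYP-D3(BJ)/def2-SVP in the gas phase: the saddle point and the minima on both sides. Each of the other levels here is a single point on those structures. A barrier in a paper is always a barrier at some level, and that is what a synthetic chemist has to keep in mind when reading one. How high is the climb to these two bonds? And how far does the number differ from level to level?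

What follows is electronic energy at B3LYP-D3(BJ)/def2-SVP in the gas phase, with each barrier counted from the separated molecules, wherever nothing else is named.

Start with the dispersion term. At B3LYP-D3(BJ)/def2-SVP, in electronic energy, the D3(BJ) dispersion term lowers the barrier, counted from the separated molecules, by 8.4 kcal/mol.

Now the other levels, one at a time, with the structures left as they are. Going from B3LYP-D3(BJ)/def2-SVP to M06-2X/6-31G(d)//B3LYP-D3(BJ)/def2-SVP, in electronic energy in the gas phase, raises the barrier, counted from the separated molecules, by 1.3 kcal/mol.

The next two levels share a functional and differ in basis set. Going from B3LYP-D3(BJ)/def2-SVP to ωB97X-D/def2-SVP//B3LYP-D3(BJ)/def2-SVP, in electronic energy in the gas phase, raises the barrier, counted from the separated molecules, by 2.7 kcal/mol. On the other basis set, going from B3LYP-D3(BJ)/def2-SVP to ωB97X-D/def2-TZVP//B3LYP-D3(BJ)/def2-SVP, in electronic energy in the gas phase, raises the barrier, counted from the separated molecules, by 8.3 kcal/mol.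

One further functional comes on that same basis set. Going from B3LYP-D3(BJ)/def2-SVP to ωB97M-V/def2-TZVP//B3LYP-D3(BJ)/def2-SVP, in electronic energy in the gas phase, raises the barrier, counted from the separated molecules, by 5.6 kcal/mol.

Now the barriers themselves, in the same order. The step starts from a 7.6 kcal/mol barrier in electronic energy above the separated molecules at B3LYP-D3(BJ)/def2-SVP in the gas phase. The dispersion term's counterpart is a 16.0 kcal/mol barrier in electronic energy above the separated molecules at B3LYP/def2-SVP//B3LYP-D3(BJ)/def2-SVP in the gas phase. Next in the run stands an 8.9 kcal/mol barrier in electronic energy above the separated molecules at M06-2X/6-31G(d)//B3LYP-D3(BJ)/def2-SVP in the gas phase. The pair that shares a functional opens with a 10.3 kcal/mol barrier in electronic energy above the separated molecules at ωB97X-D/def2-SVP//B3LYP-D3(BJ)/def2-SVP in the gas phase. Its twin on the other basis set shows a 15.9 kcal/mol barrier in electronic energy above the separated molecules at ωB97X-D/def2-TZVP//B3LYP-D3(BJ)/def2-SVP in the gas phase. The run closes with a 13.2 kcal/mol barrier in electronic energy above the separated molecules at ωB97M-V/def2-TZVP//B3LYP-D3(BJ)/def2-SVP in the gas phase.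

What about the whole change, from the two starting molecules to the ring? The calculation shows a reaction energy that comes to -50.3 kcal/mol in electronic energy between the separate, relaxed molecules of the two sides at B3LYP-D3(BJ)/def2-SVP in the gas phase. Beside it stands a reaction energy that comes to -43.0 kcal/mol in electronic energy between the separate, relaxed molecules of the two sides at B3LYP/def2-SVP//B3LYP-D3(BJ)/def2-SVP in the gas phase. Then comes a reaction energy that comes to -56.2 kcal/mol in electronic energy between the separate, relaxed molecules of the two sides at M06-2X/6-31G(d)//B3LYP-D3(BJ)/def2-SVP in the gas phase. The pair that shares a functional opens with a reaction energy that comes to -55.3 kcal/mol in electronic energy between the separate, relaxed molecules of the two sides at ωB97X-D/def2-SVP//B3LYP-D3(BJ)/def2-SVP in the gas phase. Its twin shows a reaction energy that comes to -48.1 kcal/mol in electronic energy between the separate, relaxed molecules of the two sides at ωB97X-D/def2-TZVP//B3LYP-D3(BJ)/def2-SVP in the gas phase. The run closes with a reaction energy that comes to -50.2 kcal/mol in electronic energy between the separate, relaxed molecules of the two sides at ωB97M-V/def2-TZVP//B3LYP-D3(BJ)/def2-SVP in the gas phase.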